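`C=[CH:6]/[CH:5]=[C:9](/N)[N:7](N)N`

Four atoms make the ring at the saddle point: N7, C6, C5 and C9. I start there and read the rest off the drawing.

The reactant is `C=[CH:6]/[CH:5]=[C:9](/N)[N:7](N)N`. C9 carries an amino group and N7. N7 itself carries two amino groups. C9 is doubly bonded to C5. C5 is singly bonded to C6, and C6 belongs to the terminal vinyl group.

The products are `N[C:9]#[CH:5]` and `C=[CH:6][N:7](N)N`. I go through the bonds one at a time. N7-C6 forms. C5-C6 breaks. N7-C9 breaks. That makes one new bond and two broken ones. C5 and C9 stay joined, drawn double in the reactant and triple in the amino alkyne. N7 ends up on the vinyl carbon C6 and keeps both of its amino groups. Good, the atom count closes and I move on.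

Now I need an energy, and an energy needs a convention. Here barriers are counted from the minimum at the reactant end of the path; unless something else is named they are given in electronic energy, in the gas phase, at B3LYP-D3(BJ)/def2-SVP. The saddle point and the minima on both sides were optimised at B3LYP-D3(BJ)/def2-SVP. Every other level is a single point on those geometries.

How high is the barrier at the geometry's own level? The calculation finds a barrier in electronic energy above the minimum at the reactant end of the path at B3LYP-D3(BJ)/def2-SVP in the gas phase that comes to 86.8 kcal/mol. And what separates the two ends of the path? The same structures give a reaction energy of 33.7 kcal/mol in electronic energy between the minima at the two ends of the path at B3LYP-D3(BJ)/def2-SVP in the gas phase.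

What does the number become at the other levels? I take them by name, beginning with the level that shares the basis set.

There I get a barrier in electronic energy above the minimum at the reactant end of the path at B3LYP/def2-SVP//B3LYP-D3(BJ)/def2-SVP in the gas phase that comes to 88.0 kcal/mol. As for the shift, in electronic energy in the gas phase, the change from B3LYP-D3(BJ)/def2-SVP to B3LYP/def2-SVP//B3LYP-D3(BJ)/def2-SVP raises the barrier, counted from the minimum at the reactant end of the path, by 1.2 kcal/mol. For the two ends this level has a reaction energy of 30.9 kcal/mol in electronic energy between the minima at the two ends of the path at B3LYP/def2-SVP//B3LYP-D3(BJ)/def2-SVP in the gas phase.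

Next in line comes a barrier in electronic energy above the minimum at the reactant end of the path at M06-2X/def2-TZVP//B3LYP-D3(BJ)/def2-SVP in the gas phase that comes to 83.8 kcal/mol. Against the starting level, in electronic energy in the gas phase, the change from B3LYP-D3(BJ)/def2-SVP to M06-2X/def2-TZVP//B3LYP-D3(BJ)/def2-SVP lowers the barrier, counted from the minimum at the reactant end of the path, by 3.0 kcal/mol. Alongside it stands a reaction energy of 31.3 kcal/mol in electronic energy between the minima at the two ends of the path at M06-2X/def2-TZVP//B3LYP-D3(BJ)/def2-SVP in the gas phase.

One level remains, and its single points yield a barrier in electronic energy above the minimum at the reactant end of the path at ωB97M-V/def2-TZVP//B3LYP-D3(BJ)/def2-SVP in the gas phase that comes to 83.5 kcal/mol. With it comes a reaction energy of 32.4 kcal/mol in electronic energy between the minima at the two ends of the path at ωB97M-V/def2-TZVP//B3LYP-D3(BJ)/def2-SVP in the gas phase. For the shift, in electronic energy in the gas phase, the change from B3LYP-D3(BJ)/def2-SVP to ωB97M-V/def2-TZVP//B3LYP-D3(BJ)/def2-SVP lowers the barrier, counted from the minimum at the reactant end of the path, by 3.3 kcal/mol.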